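Both molecules can be read almost completely from the drawing. `[CH:4]#[N+:1][NH-:2]` is a chain of three atoms: C4 at one end and N2 at the other each bear one hydrogen, N1 stands between them, and no other group sits on any of the three. `CCOC(=O)C[C:5]#[CH:6]` has a triple bond between C5 and C6. C6 bears a hydrogen, while C5 bears a methylene group, and that methylene is joined to the carbonyl carbon of an ethyl ester group. The two ends of the alkyne are unlike, and so are the two ends of the chain, which gives two ways of joining them.

Two bonds form on either route, and each route closes a five-membered ring bearing the ester side chain. The substituted carbon at carbon path joins the carbon end of the chain to the carbon that bears the side chain: `[CH:4]#[N+:1][NH-:2].CCOC(=O)C[C:5]#[CH:6]>>CCOC(=O)C[c:5]1[cH:4][n:1][nH:2][cH:6]1`. Here C4-C5 forms and N2-C6 forms, and the product `CCOC(=O)C[c:5]1[cH:4][n:1][nH:2][cH:6]1` carries the side chain on C5, which has C4 and C6 as its ring neighbours. The substituted carbon at nitrogen path joins the nitrogen end of the chain to that same carbon: `[CH:4]#[N+:1][NH-:2].CCOC(=O)C[C:5]#[CH:6]>>CCOC(=O)C[c:5]1[nH:2][n:1][cH:4][cH:6]1`. Here C4-C6 forms and N2-C5 forms, and the product `CCOC(=O)C[c:5]1[cH:6][cH:4][n:1][nH:2]1` carries the side chain on C5, which has N2 and C6 as its ring neighbours. The five ring atoms are the same in the two products; only their sequence differs.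

The forecaster reasoned that C4 would be the nucleophilic end of the chain. It expected the accepting orbital of the alkyne to be largest on the unsubstituted carbon C6. The forecaster argued that the best orbital match would put C4 onto C6 and N2 onto C5. The forecaster expected that the substituted carbon at nitrogen path would have the lower barrier. The forecaster reasoned that a chain without substituents should separate the two barriers only weakly, and it guessed a figure for the gap.

Here the level is ωB97M-V/def2-TZVP//B3LYP-D3(BJ)/def2-SVP in the gas phase, energies are told in electronic energy and a barrier is measured from the separated molecules, save where something else is named. On the order of the two barriers, the blind forecast that the substituted carbon at nitrogen path would have the lower barrier holds: the barrier in electronic energy above the separated molecules at ωB97M-V/def2-TZVP//B3LYP-D3(BJ)/def2-SVP in the gas phase on the substituted carbon at nitrogen path, 6.8 kcal/mol, is lower than that on the substituted carbon at carbon path, 8.2 kcal/mol. The blind forecast of 2.0 kcal/mol for the gap by which the substituted carbon at nitrogen path would lie below the other, both barriers taken in electronic energy above the separated molecules at ωB97M-V/def2-TZVP//B3LYP-D3(BJ)/def2-SVP in the gas phase, came out 0.6 kcal/mol too large, which counts as a hit.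

The two saddle points come next, one at a time. The charges are IAO charges and the bond orders are of Wiberg's kind, in the IAO basis, at B3LYP-D3(BJ)/def2-SVP. The route that joins C4 to C5 shows 2.33 Å for C4-C5 and 2.39 Å for N2-C6 at the transition state of the substituted carbon at carbon path. At the transition state of the substituted carbon at carbon path, C4-C5 and N2-C6 are about equally far along. On the route that joins N2 to C5, the calculation describes the reacting atoms as a ring of five atoms. That ring shows 2.36 Å for C4-C6 and 2.36 Å for N2-C5 at the transition state of the substituted carbon at nitrogen path. At the transition state of the substituted carbon at nitrogen path, C4-C6 and N2-C5 are about equally far along. As for position along the reaction coordinate, the transition state is early in both paths.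

With both structures set out, the comparison of the paths can be stated. Between the two, the substituted carbon at nitrogen path is favoured over the substituted carbon at carbon path, of the paths computed. In the calculation, the barrier in electronic energy above the separated molecules at ωB97M-V/def2-TZVP//B3LYP-D3(BJ)/def2-SVP in the gas phase of the substituted carbon at nitrogen path lies 1.4 kcal/mol below that of the substituted carbon at carbon path.

The next question is what separates the two transition states. Of the end atoms of the chain, the two paths are about the same in the charge on C4 and the charge on N2, all at the transition state. The alkyne carbons are the remaining sites to read. One route has C5 with a charge of -0.05 e at the transition state of the substituted carbon at carbon path and C6 with a charge of -0.21 e. The other has C5 with a charge of -0.04 e at the transition state of the substituted carbon at nitrogen path and C6 with a charge of -0.23 e.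

Past the transition states, both routes arrive at their products. The reaction energy in electronic energy between the separate, relaxed molecules of the two sides at ωB97M-V/def2-TZVP//B3LYP-D3(BJ)/def2-SVP in the gas phase on the substituted carbon at nitrogen path, -114.9 kcal/mol, is lower than that on the substituted carbon at carbon path, -112.2 kcal/mol. As a closing comparison of the barriers, the barrier in electronic energy above the separated molecules at B3LYP-D3(BJ)/def2-SVP in the gas phase on the substituted carbon at nitrogen path, 2.6 kcal/mol, is lower than that on the substituted carbon at carbon path, 5.2 kcal/mol.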